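What could the forecaster see, and what not? It had the two reactants, `O[CH3:2]` and `N=[C:5]=[N:9][CH:4]=[CH2:1]`, the single product `[H]/N=[C:5](\[N:9]=[CH:4]/[CH3:1])[CH2:2]O`, and the list of bonds that change. It had no energy, no length and no bond order from any calculation.

What do the drawn structures say by themselves? C2-H2 breaks, C1-H2 forms and C2-C5 forms. Between the reactant and the product drawings, C1-C4 drops to a single bond, C4-N9 rises to a double bond and C5-N9 drops to a single bond. The reacting atoms C2, H2, C1, C4, N9 and C5 form a ring of six atoms at the transition state. The hydroxyl group stands on C2, and an imine nitrogen stands on C5, on both sides of the equation.

How did the forecaster reason toward a barrier? The forecaster reasoned that the bond to be given up is a strong bond between a saturated carbon and hydrogen. It reasoned that the neighbouring hydroxyl group would weaken this bond only slightly. The forecaster thought that the cumulene would have to bend at C5 at a cost in energy. It expected C1 to take up hydrogen only with mild willingness. The forecaster argued that C2 would have to attack C5 as a nucleophile, and it judged a carbon bearing a hydroxyl group to be poorly suited to that role. The forecaster concluded that these demands were badly matched and that the climb should be a high one.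

What did it picture at the transition state? The forecaster expected the hydrogen to stand roughly in the middle between its two carbons, or a little beyond. It expected the new carbon-carbon contact to be less developed than the hydrogen transfer. The forecaster judged that these two tendencies should balance, and it guessed a central position.

The saddle point and the energies are the RGD1 data set's: electronic energies at B3LYP-D3/TZVP in the gas phase, each side as the set optimised it, each molecule on its own. The set assigned the saddle point to this reaction with a trained classifier and reports no path followed from it at a DFT level. Bond orders (Wiberg, IAO basis) and IAO charges are ours, at B3LYP-D3(BJ)/def2-SVP on the set's geometries.

Where does the hydrogen stand at the saddle point? The optimised structure has a C1-H2 distance of 1.26 Å at the transition state. On this length, the forecast of 1.45 Å for C1-H2 was 0.19 Å too long. On the side that the hydrogen leaves, the geometry shows a C2-H2 distance of 1.59 Å.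

How close are the two carbons? The same structure has a C2-C5 distance of 2.44 Å. The forecast of 2.20 Å for C2-C5 was 0.24 Å too short.

How far has each bond come in bond order? For the two bonds to hydrogen: C2-H2 has made 67% of its change in bond order, and C1-H2 has made 62% of its change in bond order. For the carbon-carbon bond, C2-C5 has made 29% of its change in bond order. The chain between C1 and C5 carries a bond order of 1.31 for C1-C4, a bond order of 1.36 for C4-N9 and a bond order of 1.60 for C5-N9.

Where does that put the transition state as a whole? In the calculation, on average the three forming and breaking bonds stand at 53% of their change in bond order. As to its position, the blind forecast that the transition state would be central holds: the saddle point is central.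

What are the energies of the two sides? The product side comes out with a reaction energy of -23.4 kcal/mol. The way back has a reverse barrier of 75.2 kcal/mol above the product.

How high is the climb in the forward direction? The calculation finds a 51.8 kcal/mol barrier above the separate reactants. Set against that value, the blind forecast of 60.0 kcal/mol for the barrier was 8.2 kcal/mol too high.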